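Each nitrogen of this molecule carries a different group, and the drawn reaction sets them side by side: `C[C:7](=O)[N:2](C)/[C:4](C)=[N:1]/c1ccc([N+](=O)[O-])cc1>>C[C:7](=O)[N:1](c1ccc([N+](=O)[O-])cc1)/[C:4](C)=[N:2]/C`. As drawn, from left to right, this step is a 1,3-shift of an acyl group between the two nitrogens of an amidine. In the reactant, N2 bears three groups: a methyl group, the acetyl group through its carbonyl carbon C7, and the amidine carbon C4. C4 carries a methyl group of its own and stands between the two nitrogens, joined to N2 by a single bond and to N1 by a double bond. N1 bears the para-nitrophenyl ring and has no acyl group on it. The nitro group stands on the ring carbon para to N1; its nitrogen has a formal positive charge and one of its oxygens a formal negative charge, and the molecule as a whole is neutral. The four atoms C7, N2, C4 and N1 make up an open chain, with the carbonyl carbon at one end and the nitrogen bearing the ring at the other. Across the arrow, the C7-N2 bond breaks and the C7-N1 bond forms. N2-C4 rises to a double bond and C4-N1 drops to a single bond. N1 now bears the acetyl group, the para-nitrophenyl ring and a single bond to C4; N2 bears its methyl group and a double bond to C4. Reactant and product are isomers, made of the same atoms. The geometries come from B3LYP-D3(BJ)/def2-SVP; the barriers, electronic energies in the gas phase, count from the reactant at its lowest located minimum. -0.3 kcal/mol: by so much this step's barrier moves from B3LYP-D3(BJ)/def2-SVP, 30.3 kcal/mol, to B3LYP-D3(BJ)/def2-TZVP, 30.0 kcal/mol. Eight of ten of the 49 steps of its class computed alike show a move between -0.4 kcal/mol and +1.0 kcal/mol, with a median of +0.2 kcal/mol: this step lies inside that span. A small median move, +0.2 kcal/mol: what counts on a next step of this class computed alike is the allowance, 0.8 kcal/mol around the barrier at B3LYP-D3(BJ)/def2-SVP with the median added: it held in eight of ten or more of these steps. For this step too the sum came within the allowance: 30.5 kcal/mol, 0.5 kcal/mol from its barrier at B3LYP-D3(BJ)/def2-TZVP; without the median added the miss is 0.3 kcal/mol; this step is one of the 49 steps counted.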